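`CO[c:8]1o[cH:6][cH:7][cH:4]1.Clc1ccccc1[CH:9]=[O:1]`

What does changing the aryl group on C9 from 2-chlorophenyl to 3-cyanophenyl do to the barrier and the transition state of this cycloaddition?

In `CO[c:8]1o[cH:6][cH:7][cH:4]1.Clc1ccccc1[CH:9]=[O:1]>>CO[C@@:8]12O[C@@H:6]([CH:7]=[CH:4]1)[C@H:9](c1ccccc1Cl)[O:1]2` the methoxy group sits on C8 of the furan, and C6, the other carbon bonded to the ring oxygen, carries a hydrogen. C9 is the carbonyl carbon of the aldehyde, double-bonded to O1, and it bears the group that varies. The aldehyde of the 2-chlorophenyl member, `[O:1]=[CH:9]c1ccccc1Cl`, has chlorine on the ring carbon next to the one bonded to C9. The aldehyde of the 3-cyanophenyl member, `N#Cc1cccc([CH:9]=[O:1])c1`, has a cyano group with one ring carbon between it and the carbon bonded to C9. The change therefore stands on an atom that gains a bond. Two bonds form, C6-C9 and C8-O1. C7-C4 rises to a double bond, while C6-C7, C4-C8 and C9-O1 each drop to a single bond.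

Before any calculation, the forecaster reasoned that charge should flow from the furan into the aldehyde. It reasoned that anything pulling electron density out of the aryl ring should lower the barrier. The forecaster judged the cyano group a strong inductive withdrawer that should make C9 more electrophilic. The ortho chlorine was expected to activate less and to add some cost beside C9. The forecaster expected the 3-cyanophenyl member to have the lower barrier, and it guessed the size of the gap as well.

Unless the sentence names something else, read every energy as electronic energy at ωB97M-V/def2-TZVP on geometries from B3LYP-D3(BJ)/def2-SVP in the gas phase and every barrier as measured from the separated molecules. The members are compared by their exo transition states, and the endo ones are left out. For the order of the two members, the blind forecast that the 3-cyanophenyl member would have the lower barrier does not hold: the barrier in electronic energy above the separated molecules at ωB97M-V/def2-TZVP//B3LYP-D3(BJ)/def2-SVP in the gas phase for the 2-chlorophenyl member, 13.5 kcal/mol, is lower than that for the 3-cyanophenyl member, 14.7 kcal/mol. The blind forecast of 2.0 kcal/mol for the gap by which the 3-cyanophenyl member would lie below the other, both barriers taken in electronic energy above the separated molecules at ωB97M-V/def2-TZVP//B3LYP-D3(BJ)/def2-SVP in the gas phase, came out 3.2 kcal/mol too large. Read from the 2-chlorophenyl member to the 3-cyanophenyl member, the barrier in electronic energy above the separated molecules at ωB97M-V/def2-TZVP//B3LYP-D3(BJ)/def2-SVP in the gas phase of the 3-cyanophenyl member lies 1.2 kcal/mol above that of the 2-chlorophenyl member.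

Now the transition states, where the bond orders are of Wiberg's kind, in the IAO basis and the charges are IAO charges, at B3LYP-D3(BJ)/def2-SVP. The varied group stands on C9, the carbon of C6-C9, and the oxygen of the same carbonyl closes C8-O1. C6-C9 is further along than C8-O1 at the transition state of the 2-chlorophenyl member, and at the transition state of the 3-cyanophenyl member, C6-C9 is further along than C8-O1. On its place along the path, the transition state is central in both members. Setting the members side by side, the two members are about the same in the share of its change in bond order that C6-C9 has made, the share of its change in bond order that C8-O1 has made, the charge on C6, the charge on C8, the charge on C9 and the charge on O1, all at the transition state.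

At the end of the step, the reaction energy in electronic energy between the separate, relaxed molecules of the two sides at ωB97M-V/def2-TZVP//B3LYP-D3(BJ)/def2-SVP in the gas phase for the 2-chlorophenyl member, -6.3 kcal/mol, is lower than that for the 3-cyanophenyl member, -4.7 kcal/mol. Last, the barrier in electronic energy above the separated molecules at B3LYP-D3(BJ)/def2-SVP in the gas phase for the 2-chlorophenyl member, 12.9 kcal/mol, and that for the 3-cyanophenyl member, 13.8 kcal/mol, are about the same.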